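`CC(=O)c1ccc(/[CH:2]=[CH:8]/[CH2:9][B:1](Cl)Cl)cc1`

In the reactant, B1 carries two chlorine atoms and sits on the methylene carbon C9. C9 is joined to C8, and C8 is double-bonded to C2. C2 holds one hydrogen and a benzene ring, and that ring bears an acetyl group para to C2. Boron stands at one end of the three-carbon chain, the ring at the other. The step in question is drawn as `CC(=O)c1ccc(/[CH:2]=[CH:8]/[CH2:9][B:1](Cl)Cl)cc1>>CC(=O)c1ccc([C@H:2]([CH:8]=[CH2:9])[B:1](Cl)Cl)cc1`. The step drawn here, read from left to right, is a 1,3-borotropic shift of an allylboron compound. The new bond B1-C2 forms and B1-C9 breaks in the same step, while C8-C2 drops to a single bond and C9-C8 rises to a double bond. In the product, C2 carries boron, the ring, a hydrogen and a vinyl group, and it is drawn with one configuration.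

The saddle point of this step and the minima on both sides were optimised at B3LYP-D3(BJ)/def2-SVP, and every other level named below is a single point on those geometries. Two questions stay open. How high is the barrier at each level? And how far does each number lie from the one at the geometry's own level?

Barriers are counted from the reactant at its lowest located minimum; unless something else is named they are given in electronic energy, in the gas phase, at B3LYP-D3(BJ)/def2-SVP. The reference for this saddle point is a barrier of 26.1 kcal/mol at B3LYP-D3(BJ)/def2-SVP in the gas phase, in electronic energy, above the reactant at its lowest located minimum. A first single point keeps the functional and exchanges the basis set, and it yields a barrier of 25.9 kcal/mol at B3LYP-D3(BJ)/6-31G(d)//B3LYP-D3(BJ)/def2-SVP in the gas phase, in electronic energy, above the reactant at its lowest located minimum. For the next functional, three basis sets are on hand. The first of them gives a barrier of 23.1 kcal/mol at ωB97X-D/def2-SVP//B3LYP-D3(BJ)/def2-SVP in the gas phase, in electronic energy, above the reactant at its lowest located minimum. The second gives a barrier of 24.3 kcal/mol at ωB97X-D/def2-TZVP//B3LYP-D3(BJ)/def2-SVP in the gas phase, in electronic energy, above the reactant at its lowest located minimum. The third gives a barrier of 23.9 kcal/mol at ωB97X-D/6-311+G(d,p)//B3LYP-D3(BJ)/def2-SVP in the gas phase, in electronic energy, above the reactant at its lowest located minimum. The last functional of the series, with one basis set, gives a barrier of 22.4 kcal/mol at ωB97M-V/def2-TZVP//B3LYP-D3(BJ)/def2-SVP in the gas phase, in electronic energy, above the reactant at its lowest located minimum.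

The same six levels also price the product. The geometry's own level returns a reaction energy of 6.2 kcal/mol at B3LYP-D3(BJ)/def2-SVP in the gas phase, in electronic energy, between the reactant and the product, each at its lowest located minimum. Its single-point partner returns a reaction energy of 6.9 kcal/mol at B3LYP-D3(BJ)/6-31G(d)//B3LYP-D3(BJ)/def2-SVP in the gas phase, in electronic energy, between the reactant and the product, each at its lowest located minimum. The three basis sets of the next functional return, in turn, a reaction energy of 5.5 kcal/mol at ωB97X-D/def2-SVP//B3LYP-D3(BJ)/def2-SVP in the gas phase, in electronic energy, between the reactant and the product, each at its lowest located minimum and a reaction energy of 5.5 kcal/mol at ωB97X-D/def2-TZVP//B3LYP-D3(BJ)/def2-SVP in the gas phase, in electronic energy, between the reactant and the product, each at its lowest located minimum, and then a reaction energy of 4.9 kcal/mol at ωB97X-D/6-311+G(d,p)//B3LYP-D3(BJ)/def2-SVP in the gas phase, in electronic energy, between the reactant and the product, each at its lowest located minimum. The series closes with a reaction energy of 4.4 kcal/mol at ωB97M-V/def2-TZVP//B3LYP-D3(BJ)/def2-SVP in the gas phase, in electronic energy, between the reactant and the product, each at its lowest located minimum.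

Now the shifts of the barrier, counted against the geometry's own level and taken in the same order. For the first single point, from B3LYP-D3(BJ)/def2-SVP to B3LYP-D3(BJ)/6-31G(d)//B3LYP-D3(BJ)/def2-SVP the barrier, counted from the reactant at its lowest located minimum, moves by 0.2 kcal/mol, which counts as about the same; both barriers are in electronic energy in the gas phase. Within the next functional, from B3LYP-D3(BJ)/def2-SVP to ωB97X-D/def2-SVP//B3LYP-D3(BJ)/def2-SVP the barrier, counted from the reactant at its lowest located minimum, falls by 3.0 kcal/mol; both barriers are in electronic energy in the gas phase. With its second basis set, from B3LYP-D3(BJ)/def2-SVP to ωB97X-D/def2-TZVP//B3LYP-D3(BJ)/def2-SVP the barrier, counted from the reactant at its lowest located minimum, falls by 1.8 kcal/mol; both barriers are in electronic energy in the gas phase. With its third, from B3LYP-D3(BJ)/def2-SVP to ωB97X-D/6-311+G(d,p)//B3LYP-D3(BJ)/def2-SVP the barrier, counted from the reactant at its lowest located minimum, falls by 2.2 kcal/mol; both barriers are in electronic energy in the gas phase. Finally, from B3LYP-D3(BJ)/def2-SVP to ωB97M-V/def2-TZVP//B3LYP-D3(BJ)/def2-SVP the barrier, counted from the reactant at its lowest located minimum, falls by 3.7 kcal/mol; both barriers are in electronic energy in the gas phase.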